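`O=[C:5]=[CH:2]C(F)(F)F.Fc1cc(F)cc([CH:4]=[O:6])c1>>O=[C:5]1[C@H:2](C(F)(F)F)[C@@H:4](c2cc(F)cc(F)c2)[O:6]1`

`O=[C:5]=[CH:2]F.Fc1cc(F)cc([CH:4]=[O:6])c1>>O=[C:5]1[C@@H:2](F)[C@H:4](c2cc(F)cc(F)c2)[O:6]1`

The two reactions shown share their class: either one, taken from left to right as drawn, is a [2+2] cycloaddition of a ketene with a carbonyl compound to a beta-lactone.

The trifluoromethyl member and the fluoro member have the same aldehyde on the left-hand side: its carbonyl carbon C4 carries a difluorophenyl ring and a hydrogen and is double-bonded to O6. Beside it stands a ketene, in which C5 is double-bonded to C2 and to an oxygen that bears no label. The right-hand side of each member is one molecule, a beta-lactone with a four-membered ring. Two bonds form in both reactions, C2-C4 and C5-O6, and they join the two molecules of the left-hand side into that ring, which runs from C2 through C4, O6 and C5 back to C2. No pair of atoms comes apart: C2-C5 drops to a single bond, and C4-O6 drops to a single bond. One group separates the two members, and it stands on C2. The trifluoromethyl member has a trifluoromethyl group there, attached through its carbon; the fluoro member has a fluorine atom, attached directly. On each side, then, the changed group sits on an atom whose bonds change. On the left-hand side, C2 is the ketene carbon double-bonded to C5. On the right-hand side, C2 is a ring carbon next to both C4 and C5, and O6 lies across the ring from it.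

What is compared throughout is the electronic reaction energy in the gas phase; right-hand side less left-hand side, taken between the separate, relaxed molecules of the two sides: that is either member's reaction energy; which member has the lower, that is the more negative, reaction energy is said only for differences above 1.0 kcal/mol; the four numbers rest on the structures optimised at B3LYP-D3(BJ)/def2-SVP.

The reaction energies at M06-2X/def2-TZVP are -27.8 kcal/mol (the trifluoromethyl member) and -40.7 kcal/mol (the fluoro member), so that the fluoro member lies 12.9 kcal/mol lower.

The trifluoromethyl member's reaction energy at ωB97M-V/def2-TZVP amounts to -29.5 kcal/mol, the fluoro member's to -42.1 kcal/mol: the fluoro member is lower in reaction energy by 12.6 kcal/mol.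

The difference, the fluoro member's reaction energy less the trifluoromethyl member's, is what a formal exchange would cost or give: the fluoro member's reaction forwards together with the trifluoromethyl member's backwards.

Between M06-2X/def2-TZVP and ωB97M-V/def2-TZVP the shifts in reaction energy are -1.7 kcal/mol for the trifluoromethyl member, -1.4 kcal/mol for the fluoro member; the difference between the two changes by 0.3 kcal/mol, from -12.9 kcal/mol to -12.6 kcal/mol.

For this class the count runs over 461 pairs, which draw on 357 reactions: a reaction energy shifts by 1.6 kcal/mol in the median, a difference by 0.3 kcal/mol (sizes only); eight in ten differences change by 0.5 kcal/mol at most; ranking is possible at M06-2X/def2-TZVP for 388 pairs: at ωB97M-V/def2-TZVP the ranking comes out the same in 384, opposite in none, too close to call in 4; that count includes this pair.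

In the case of one more pair from this class, the difference at ωB97M-V/def2-TZVP can be put equal to the one at M06-2X/def2-TZVP, a rule that is off by 0.5 kcal/mol or less eight times out of ten; the lower member stays the lower in 384 of 388 pairs that can be ranked; single reaction energies are shifted at least twice as much, 1.6 kcal/mol against 0.3 kcal/mol in the median; agreement between the two settings is counted; the accuracy of either level is a separate matter.

Held against that rule, this pair's difference changes by 0.3 kcal/mol, within the rule's 0.5 kcal/mol; at M06-2X/def2-TZVP as at ωB97M-V/def2-TZVP, the lower reaction energy belongs to the fluoro member.

How often such an estimate holds was counted on some computed cases of the class; for further cases it may hold less often.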